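`C/[CH:1]=[C:4](N)/[C:7](N)=[CH:5]\N`

Look at the drawing with me and ask what sits on the reacting atoms: you have an open chain of four reacting carbons, C1, C4, C7 and C5 in that order, with a methyl group on C1 and an amino group on each of C4, C7 and C5: `C/[CH:1]=[C:4](N)/[C:7](N)=[CH:5]\N>>C[CH:1]1[C:4](N)=[C:7](N)[CH:5]1N`. In this step, as in every member of its class, a carbon-carbon bond forms, a carbon-carbon single bond becomes a double bond and two carbon-carbon double bonds become single bonds; the members are steps that start from one molecule, all from a public data set and recomputed here. The sorting looks at the changing bonds and at which of them share an atom, at nothing beyond in the molecule; the members hold up to 10 non-hydrogen atoms. What kind of molecule is the reactant? A diene: the double bonds are C4-C1 and C7-C5, and the single bond C7-C4 links them. What else stands on these atoms? C1 and C5, the two ends of the diene, carry one hydrogen each, and the inner carbons C4 and C7 carry none. Which bonds change? C5-C1 forms and joins the two ends. C4-C1 drops to a single bond, C7-C5 drops to a single bond, and C7-C4 rises to a double bond. And what is new in the product, `C[CH:1]1[C:4](N)=[C:7](N)[CH:5]1N`? A ring of four carbons, in which C1 and C5 are the two saturated carbons and the amino groups on C4 and C7 stand on the ring's one double bond. Geometries from B3LYP-D3(BJ)/def2-SVP; on them electronic energies in the gas phase, barriers from the minimum at the reactant end of the path. The barrier of this step: 42.5 kcal/mol at B3LYP/def2-SVP; 42.0 kcal/mol at B3LYP-D3(BJ)/def2-SVP; the move, -0.5 kcal/mol. Its class, 388 steps computed alike, has a median of -0.5 kcal/mol for that change, with eight of ten from -1.2 kcal/mol to +0.1 kcal/mol: this step lies inside that span. In the median the class hardly moves, by -0.5 kcal/mol: what matters is the allowance; for a next step of this class computed alike, add the class's median to its barrier at B3LYP/def2-SVP and allow 0.7 kcal/mol either way for the barrier at B3LYP-D3(BJ)/def2-SVP: of the steps counted, eight of ten or more bear that out. For this step the sum of 42.5 kcal/mol and the median is 42.0 kcal/mol; the barrier at B3LYP-D3(BJ)/def2-SVP is 42.0 kcal/mol, 0.0 kcal/mol away, within the allowance; without the median the distance is 0.5 kcal/mol. This step belongs to the 388 steps counted.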